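`CC(=O)[C:1]1=[CH:6][C@@H:3]2[C:8](Cl)=[CH:4][C@H:9]1[C:11](=O)[O:7]2`

As drawn, the acetyl group sits on C1, one end of the C1-C6 double bond, and the chlorine sits on C8, one end of the C4-C8 double bond. C1 and C4 are both joined to the bridgehead C9, while C6 and C8 are both joined to the bridgehead C3. A two-atom lactone bridge links these bridgeheads: C9 carries the carbonyl carbon C11, C3 carries the ring oxygen O7, and C11 is bonded to O7. So neither group stands on a bridgehead, but each stands one bond away from one.

The reaction as drawn is `CC(=O)[C:1]1=[CH:6][C@@H:3]2[C:8](Cl)=[CH:4][C@H:9]1[C:11](=O)[O:7]2>>O=[C:11]=[O:7].CC(=O)[c:1]1[cH:9][cH:4][c:8](Cl)[cH:3][cH:6]1`. As drawn, from left to right, this step is a retro-Diels-Alder loss of carbon dioxide from the bicyclic adduct of a 2-pyrone and an alkyne. Two bonds break, C9-C11 and C3-O7, and the bridge leaves as carbon dioxide. The six carbons C1, C6, C3, C8, C4 and C9 remain as a benzene ring, with the acetyl group and the chlorine on opposite corners.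

The forecaster reasoned that the two bridge bonds would stretch in one concerted motion. It reasoned that the acetyl group and the chlorine should have a small effect on the barrier. The forecaster argued that the new benzene ring and the very stable carbon dioxide should pull the reaction strongly downhill.

Now for numbers. Unless the sentence names something else, read every energy as electronic energy at ωB97M-V/def2-TZVP on geometries from B3LYP-D3(BJ)/def2-SVP in the gas phase and every barrier as measured from the reactant at its lowest located minimum. The calculation gives the step a barrier of 21.3 kcal/mol above the reactant at its lowest located minimum, in electronic energy at ωB97M-V/def2-TZVP//B3LYP-D3(BJ)/def2-SVP in the gas phase. The blind forecast of 25.0 kcal/mol for the barrier in electronic energy above the reactant at its lowest located minimum at ωB97M-V/def2-TZVP//B3LYP-D3(BJ)/def2-SVP in the gas phase came out 3.7 kcal/mol too high.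

That figure is the bare electronic energy, and the other kinds of energy can be taken in turn. With zero-point energy counted, the step shows a barrier of 19.5 kcal/mol above the reactant at its lowest located minimum, in electronic energy with zero-point energy at ωB97M-V/def2-TZVP//B3LYP-D3(BJ)/def2-SVP in the gas phase. Next comes a barrier of 19.6 kcal/mol above the reactant at its lowest located minimum, in enthalpy at ωB97M-V/def2-TZVP//B3LYP-D3(BJ)/def2-SVP in the gas phase.

The free energy of activation is the free-energy gap between the reactant and the saddle point, with the thermal and entropy terms included. For this step the calculation has a barrier of 19.6 kcal/mol above the reactant at its lowest located minimum, in free energy (harmonic, 1 atm) at ωB97M-V/def2-TZVP//B3LYP-D3(BJ)/def2-SVP in the gas phase. A change of standard state gives a barrier of 19.6 kcal/mol above the reactant at its lowest located minimum, in free energy (harmonic, 1 M) at ωB97M-V/def2-TZVP//B3LYP-D3(BJ)/def2-SVP in the gas phase. Treating the low modes differently gives a barrier of 19.5 kcal/mol above the reactant at its lowest located minimum, in free energy (low modes after Grimme, 1 atm) at ωB97M-V/def2-TZVP//B3LYP-D3(BJ)/def2-SVP in the gas phase. Both changes at once give a barrier of 19.5 kcal/mol above the reactant at its lowest located minimum, in free energy (low modes after Grimme, 1 M) at ωB97M-V/def2-TZVP//B3LYP-D3(BJ)/def2-SVP in the gas phase. For comparison, going from electronic energy to free energy (harmonic, 1 atm) at B3LYP-D3(BJ)/def2-SVP in the gas phase lowers the barrier, counted from the reactant at its lowest located minimum, by 1.7 kcal/mol.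

Now keep the geometries and change the method. The barrier in electronic energy above the reactant at its lowest located minimum in the gas phase, always with the saddle point and the minima on both sides as optimised at B3LYP-D3(BJ)/def2-SVP, comes to 16.4 kcal/mol at B3LYP-D3(BJ)/def2-SVP, 16.3 kcal/mol at B3LYP/6-31G(d), 22.5 kcal/mol at M06-2X/6-31G(d), 20.1 kcal/mol at ωB97X-D/def2-TZVP and 21.3 kcal/mol at ωB97M-V/def2-TZVP. Set against the geometry's own level, going from B3LYP-D3(BJ)/def2-SVP to B3LYP/6-31G(d)//B3LYP-D3(BJ)/def2-SVP, in electronic energy in the gas phase, moves the barrier, counted from the reactant at its lowest located minimum, by 0.1 kcal/mol: the two values count as about the same. Next, going from B3LYP-D3(BJ)/def2-SVP to M06-2X/6-31G(d)//B3LYP-D3(BJ)/def2-SVP, in electronic energy in the gas phase, raises the barrier, counted from the reactant at its lowest located minimum, by 6.1 kcal/mol. Finally, going from B3LYP-D3(BJ)/def2-SVP to ωB97X-D/def2-TZVP//B3LYP-D3(BJ)/def2-SVP, in electronic energy in the gas phase, raises the barrier, counted from the reactant at its lowest located minimum, by 3.7 kcal/mol.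

That leaves where the step leads. The path has a reaction energy of -50.3 kcal/mol between the minima at the two ends of the path, in electronic energy at ωB97M-V/def2-TZVP//B3LYP-D3(BJ)/def2-SVP in the gas phase. The geometry's own level gives a reaction energy of -55.8 kcal/mol between the minima at the two ends of the path, in electronic energy at B3LYP-D3(BJ)/def2-SVP in the gas phase. The step also shows a reaction energy of -45.3 kcal/mol between the separate, relaxed molecules of the two sides, in electronic energy at ωB97M-V/def2-TZVP//B3LYP-D3(BJ)/def2-SVP in the gas phase. The blind forecast of -48.0 kcal/mol for the reaction energy in electronic energy between the separate, relaxed molecules of the two sides at ωB97M-V/def2-TZVP//B3LYP-D3(BJ)/def2-SVP in the gas phase came out 2.7 kcal/mol too low.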